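`C[c:4]1[n:3][n:8][n:1](-c2cccc(C3OCCO3)c2)[n:2]1`

C4-N3 and N1-N8 are the two bonds to break in `C[c:4]1[n:3][n:8][n:1](-c2cccc(C3OCCO3)c2)[n:2]1>>C[C:4]#[N+:2][N-:1]c1cccc(C2OCCO2)c1.[N:3]#[N:8]`. As drawn, from left to right, this step is a loss of dinitrogen from a 2,5-disubstituted tetrazole to a nitrile imine.

Reading the reactant: the tetrazole is a five-membered ring of one carbon and four nitrogens, running C4, N3, N8, N1, N2 and back to C4. As drawn, it carries no formal charges. Two ring atoms bear substituents. C4 bears a methyl group. N1 bears an aryl group, attached directly to a carbon of a benzene ring. That benzene ring carries a dioxolane ring meta to N1, joined through the carbon between the two oxygens of the dioxolane. N2, N3 and N8 bear no substituent. N2 is bonded to C4 and N1, and N3 and N8 are bonded to each other.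

C4-N3 and N1-N8 are both ring bonds, and they are the bonds that connect the N3 and N8 pair to the rest of the ring. Breaking both opens the ring and separates that pair from the chain of C4, N2 and N1. No bond forms between atoms that are apart in the reactant. Two bonds already present are the ones that change in order. In the products, N8-N3 is drawn as the triple bond of dinitrogen, and neither atom bears anything else. C4-N2 is drawn as a triple bond in the open-chain nitrile imine, with C4 bearing the methyl group and N2 a formal positive charge. N1 bears a formal negative charge and the aryl group. The benzene and dioxolane rings are drawn the same on both sides of the arrow.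

B3LYP-D3(BJ)/def2-SVP, gas phase, for energies, geometries and harmonic frequencies alike; in this class one molecule passes through the saddle point, and both barriers count from the reactant at its lowest located minimum. Added here is the change in zero-point energy, the energy that a molecule's vibrations keep even at absolute zero. In electronic energy 39.1 kcal/mol, with zero-point energy 35.5 kcal/mol: this reaction's correction comes to -3.6 kcal/mol. In the 197 reactions counted for this class the median correction is -3.7 kcal/mol, four in five from -3.9 kcal/mol to -3.6 kcal/mol. Among these reactions a correction of -3.7 kcal/mol brought the electronic barrier to the one with zero-point energy, within a margin of 0.2 kcal/mol, in at least four cases in five. Here: 39.1 kcal/mol less 3.7 kcal/mol leaves 35.4 kcal/mol, against 35.5 kcal/mol computed: 0.1 kcal/mol apart, inside the margin.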